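`c1coc([SiH2:5][CH2:6][C:3]#[N:4])c1`

Let us start at the board with what sits where. Si5 carries two hydrogens and a furan ring, attached through the ring carbon next to oxygen. Si5 also holds the methylene carbon C6, and C6 carries the cyano group, with C3 joined to N4 by a triple bond. Nitrogen N4 stands at the open end of that group, with nothing on it as drawn.

Here is the step: `c1coc([SiH2:5][CH2:6][C:3]#[N:4])c1>>c1coc([SiH2:5][N:4]=[C:3]=[CH2:6])c1`.

As drawn, from left to right, this step is a 1,3 shift of silicon from carbon to nitrogen in alpha-silyl nitriles.

We can read the bond changes off the drawing. The Si5-N4 bond forms and the Si5-C6 bond breaks. As drawn, the triple bond C3-N4 becomes a double bond, and C6-C3 rises to a double bond. The furan ring looks the same on both sides.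

What should we have expected from the structures alone? The forecaster pictured a ring of Si5, C6, C3 and N4 at the transition state. The forecaster reasoned that silicon tolerates a further partial contact, and that the nitrogen lone pair would begin to coordinate to Si5 while Si5-C6 was still largely intact. Si5-N4 should then change before Si5-C6. The furan ring should make Si5 somewhat more receptive to nitrogen. The forecaster judged the main cost of the barrier to lie in the ring arrangement and the partial loss of the triple bond. The forecaster argued that the new silicon-nitrogen bond would be strong, and that the two ends of the path would be close in energy. The transition state should then sit near the middle of the path. The forecaster expected one saddle and no intermediate.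

Now to the calculation. The setting, unless another is named: electronic energy, B3LYP-D3(BJ)/def2-SVP, the gas phase, with a barrier measured from the minimum at the reactant end of the path. The bond orders are of Wiberg's kind, in the IAO basis.

Let us keep our eyes on Si5 and mark its distances to N4 and C6. 2% of the way along the stretch of the path in which the bonds change, the electronic energy at B3LYP-D3(BJ)/def2-SVP in the gas phase lies 22.1 kcal/mol above the minimum at the reactant end of the path; Si5-N4 measures 2.83 Å (bond order 0.04), Si5-C6 measures 1.94 Å (0.76).

Where does the transition state lie? The transition state is reached at 38% of the stretch of the path in which the bonds change.

How high is that saddle? The calculation gives a barrier that comes to 49.9 kcal/mol in electronic energy above the minimum at the reactant end of the path at ωB97M-V/def2-TZVP//B3LYP-D3(BJ)/def2-SVP in the gas phase. Beside it we write a barrier that comes to 52.9 kcal/mol in electronic energy above the minimum at the reactant end of the path at B3LYP-D3(BJ)/def2-SVP in the gas phase. The blind forecast of 31.0 kcal/mol for the barrier in electronic energy above the minimum at the reactant end of the path at B3LYP-D3(BJ)/def2-SVP in the gas phase was 21.9 kcal/mol too low.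

How far have the bonds come at the transition state? The blind forecast that the transition state would be central holds: early or late is judged here by the bond orders: on average the two forming and breaking bonds have come 49% of their way at the transition state (early under 40%, late over 60%), which makes it central; the place on the way, in per cent of the stretch, is a second measure.

Do Si5-N4 and Si5-C6 change together or one after the other? Si5-N4 reaches half of its change at 49% of the stretch of the path in which the bonds change, and Si5-C6 reaches half of its change at 29% of that stretch. The blind forecast that Si5-N4 would change before Si5-C6 along the path has the numbers leaning against it: they put Si5-C6 ahead, though not by enough on every measure for a firm call.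

On the shape of the path, the forecast that the path would run in one stage holds: the path has a single stage.

We stay with the same atoms, Si5, N4 and C6, and move along the stretch. 98% of the way along the stretch of the path in which the bonds change, the electronic energy at B3LYP-D3(BJ)/def2-SVP in the gas phase lies 16.3 kcal/mol above the minimum at the reactant end of the path; Si5-N4 measures 1.80 Å (bond order 0.75), Si5-C6 measures 3.38 Å (0.04). From the point at 98% of that stretch the energy has 7.9 kcal/mol yet to fall to the minimum at the product end of the path. We end on a reaction energy that comes to 8.4 kcal/mol in electronic energy between the minima at the two ends of the path at B3LYP-D3(BJ)/def2-SVP in the gas phase. At this level, the step runs further uphill than the forecaster's guess of ends close in energy would suggest.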